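`[CoH:3]<-1(<-[P:1](C)(c2ccccc2)C)(<-[C-:2]#[O+])(<-[CH:4](=[CH2:5]1)Cn1cc(c2ccccc21)-c1c(Cl)nc2c(cccc2)n1)<-[C-]#[O+]`

The organic partner is an indole with a chloroquinoxalinyl group on its pyrrole ring and an allyl group on its ring nitrogen, and the alkene of that allyl group, C4-C5, is held side-on by Co3. The step runs `[CoH:3]<-1(<-[P:1](C)(c2ccccc2)C)(<-[C-:2]#[O+])(<-[CH:4](=[CH2:5]1)Cn1cc(c2ccccc21)-c1c(Cl)nc2c(cccc2)n1)<-[C-]#[O+]>>[Co:3]([CH2:5][CH2:4]Cn1cc(-c2c(nc3c(n2)cccc3)Cl)c2c1cccc2)(<-[C-:2]#[O+])(<-[P:1](C)(C)c1ccccc1)<-[C-]#[O+]`. Co3 also holds H3 as a hydride, and the ligands on Co3 at the start include dimethylphenylphosphine and two carbon monoxide ligands. What happens here is a hydride shift from cobalt to the inner carbon of a bound alkene. C4-H3 forms while Co3-H3 and Co3-C4 turn into an agostic contact. It is not drawn, but at the end H3 and C4 are still held by Co3, an agostic contact. This is a single step of the cycle, from a complex treated as formed. The alkene starts turned across the bond from Co3 to H3 and must line up on the way. Behind energies and geometries stands a neural network potential named OrbMol v2; OrbMol v2 aims to copy ωB97M-V/def2-TZVPD, and a small network trained at that level on like steps corrected energies and geometries alike. At the start P1 stands beside H3 on Co3, and at the end it still stands beside H3.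

The forecaster had the drawing, the kind of step, the method and a note on the starting form, but no number. The forecaster read the metal as a crowded, electron-saturated centre and judged that insertion would leave an electron-poor alkyl, probably held by a weak contact from the new carbon-hydrogen bond, so the step would gain little. It reasoned that the cost lay in losing the side-on hold before the new bond paid back, with the turning of the alkene adding to that cost on the way to the saddle point. It expected the carbon monoxides to withdraw density and make the hydride less eager to move, and the donating phosphine to offset this in part while strengthening the back-donation that holds the alkene. It judged the heteroaryl-bearing methylene on C4 too remote from the metal to act except through sterics and weak contacts, though placing hydrogen on this substituted carbon while C5 stays on cobalt would cost somewhat more than for a bare alkene. Weighing this against the ease of cobalt hydride migrations of this kind, it settled on a moderate barrier. It pictured a tight ring-like saddle point, with H3 still firmly on Co3 and stretched only a little, and with the new bond to C4 still well short of finished.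

Values are gas-phase electronic energy, counted from the starting minimum. The step passes through a saddle point 9.4 kcal/mol above the start. A single initial conformer lies behind the barrier. One arrangement of the ligands was computed, and no other reactive group of the molecule was tested. The end lies at 0.9 kcal/mol against the start, which counts as level. All three points were calculated with paired spins, as a singlet. Zero-point energy is not part of the electronic energies, while a hydrogen moves in this step.

Co3-H3 moves from 1.47 Å at the start to 1.50 Å at the saddle point and to 1.74 Å at the end. Co3-C4 runs from 2.06 Å at the start to 2.12 Å at the saddle point and to 2.21 Å at the end. C4-H3 is 1.64 Å at the saddle point and 1.17 Å at the end. The angle Co3-H3-C4 is 85° at the saddle point. At the saddle point C4-C5 comes to 1.40 Å; it is 1.39 Å at the start and 1.50 Å at the end. Co3-C5 passes from 2.07 Å at the saddle to 1.95 Å at the end. At the start Co3-P1 is 2.16 Å, at the transition state 2.20 Å, at the end 2.23 Å. Co3-C2 is 1.80 Å at the start, 1.76 Å at the transition state and 1.74 Å at the end.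

The guess for the barrier, 13.0 kcal/mol, lay 3.6 kcal/mol too high. The guess for C4-H3 in the transition state, 1.70 Å, lay 0.06 Å too long. On Co3-H3 in the transition state the forecaster named 1.53 Å, which is 0.03 Å too long. The drawing fixed which carbon ends on cobalt, and the calculation did not choose it.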